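Which bonds have to be made and broken, named by their labels, in `C[CH2:1][C:4](O)(O)[NH2:5]>>O[C:4](O)=[NH:5].C[CH3:1]`?

The class of this step gathers steps that start from one molecule, drawn from two public data sets and recomputed at one level, in each of which, as here, a carbon-hydrogen bond forms, a carbon-carbon bond breaks, a hydrogen-nitrogen bond breaks and a carbon-nitrogen single bond becomes a double bond. Of a structure only the changing bonds, and which of them have an atom in common, decide on membership; 9 non-hydrogen atoms is the largest member's size.

What has to be made? C1-H5 forms, and C4-N5 rises to a double bond. What has to be broken? N5-H5 breaks, and C4-C1 breaks.

What does the reactant carry at these atoms? In `C[CH2:1][C:4]([NH2:5])(O)O`, C4 is a saturated carbon with four neighbours: C1, N5 and the oxygens of two hydroxyl groups. C1 is the methylene carbon of an ethyl group and bears a methyl group and two hydrogens. N5 is the nitrogen of an amino group and bears H5 and one other hydrogen.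

Where does H5 end up? In the same step it leaves N5 and ends on C1.

Which atoms close the ring at the saddle point? The reacting atoms C1, H5, N5 and C4 form a ring of four atoms there.

What is new in the products? In `[NH:5]=[C:4](O)O`, C4 bears two hydroxyl groups and a double bond to N5, which now bears one hydrogen. In `C[CH3:1]`, ethane, C1 is a methyl carbon with its new bond to the former H5.

In this class one molecule passes through the saddle point; its barriers here are measured from the minimum at the reactant end of the path, at B3LYP-D3(BJ)/def2-SVP, gas phase, on that level's own geometries and harmonic frequencies. The zero-point energy is the vibrational energy left at absolute zero; the saddle point's share less the starting point's is added to the electronic barrier.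

This step's barrier: 88.5 kcal/mol in electronic energy, 82.8 kcal/mol with zero-point energy; the correction is -5.7 kcal/mol. Four in five of 163 counted steps of the class show a correction from -6.6 kcal/mol to -3.5 kcal/mol, median -5.1 kcal/mol; this step's correction lies inside that range.

With 5.1 kcal/mol taken off, the electronic barrier met the barrier with zero-point energy within 1.6 kcal/mol in at least four of five counted steps; the same serves for a further step of the class. Tried on this step: 88.5 kcal/mol with 5.1 kcal/mol taken off comes to 83.4 kcal/mol; the calculation gives 82.8 kcal/mol: 0.6 kcal/mol off, inside the margin.

How often such an estimate holds was counted on some computed cases of the class; for further cases it may hold less often.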